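The question: what barrier does the step `C[O:9][C@@:2]1(CC(F)(F)F)[N:1]=[N:6]1>>C[O:9][C:2]CC(F)(F)F.[N:1]#[N:6]` have at each level of theory, and what does each change of level do to that barrier?

In the reactant, C2 carries a methoxy group through O9 and a methylene carbon that bears the trifluoromethyl group. C2 is also bonded to N1 and N6, and these two nitrogens are joined by a double bond, so the ring has three atoms. On the right of the arrow, C2-N1 and C2-N6 are both gone. N1 and N6 stand apart as dinitrogen, drawn with a triple bond, while C2 remains attached to O9 and the methylene carbon.

As drawn, from left to right, this step is a loss of dinitrogen from a diazirine to a carbene.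

The saddle point and the minima on both sides were optimised at B3LYP-D3(BJ)/def2-SVP, and every other level named here is a single point on those geometries. The level is B3LYP-D3(BJ)/def2-SVP in the gas phase and the energies are given in electronic energy, unless something else is named; a barrier is counted from the reactant at its lowest located minimum. Two things are open: what does each other level do to the barrier, and how high is the barrier at each level?

Take the change of basis set with the same functional. In electronic energy in the gas phase, the change from B3LYP-D3(BJ)/def2-SVP to B3LYP-D3(BJ)/def2-TZVP//B3LYP-D3(BJ)/def2-SVP lowers the barrier, counted from the reactant at its lowest located minimum, by 4.0 kcal/mol. Three levels with other functionals remain, and each is named with its basis set. Taking the first of these, in electronic energy in the gas phase, the change from B3LYP-D3(BJ)/def2-SVP to M06-2X/6-311+G(d,p)//B3LYP-D3(BJ)/def2-SVP raises the barrier, counted from the reactant at its lowest located minimum, by 4.7 kcal/mol. Next, in electronic energy in the gas phase, the change from B3LYP-D3(BJ)/def2-SVP to ωB97M-V/def2-TZVP//B3LYP-D3(BJ)/def2-SVP raises the barrier, counted from the reactant at its lowest located minimum, by 1.6 kcal/mol. Last, in electronic energy in the gas phase, the change from B3LYP-D3(BJ)/def2-SVP to ωB97X-D/6-311+G(d,p)//B3LYP-D3(BJ)/def2-SVP raises the barrier, counted from the reactant at its lowest located minimum, by 3.2 kcal/mol.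

How high is the saddle point itself above the reactant? In the calculation, the barrier in electronic energy above the reactant at its lowest located minimum in the gas phase, always with the saddle point and the minima on both sides as optimised at B3LYP-D3(BJ)/def2-SVP, comes to 28.0 kcal/mol at B3LYP-D3(BJ)/def2-SVP, 24.0 kcal/mol at B3LYP-D3(BJ)/def2-TZVP, 32.7 kcal/mol at M06-2X/6-311+G(d,p), 29.6 kcal/mol at ωB97M-V/def2-TZVP and 31.2 kcal/mol at ωB97X-D/6-311+G(d,p).

What separates the two ends of the step, the reactant on one side and the carbene with dinitrogen on the other? The calculation arrives at a reaction energy in electronic energy between the separate, relaxed molecules of the two sides at B3LYP-D3(BJ)/def2-SVP in the gas phase that comes to 6.4 kcal/mol. Next stands a reaction energy in electronic energy between the separate, relaxed molecules of the two sides at B3LYP-D3(BJ)/def2-TZVP//B3LYP-D3(BJ)/def2-SVP in the gas phase that comes to -1.7 kcal/mol. Then comes a reaction energy in electronic energy between the separate, relaxed molecules of the two sides at M06-2X/6-311+G(d,p)//B3LYP-D3(BJ)/def2-SVP in the gas phase that comes to 3.6 kcal/mol. After that stands a reaction energy in electronic energy between the separate, relaxed molecules of the two sides at ωB97M-V/def2-TZVP//B3LYP-D3(BJ)/def2-SVP in the gas phase that comes to 0.1 kcal/mol. The series closes with a reaction energy in electronic energy between the separate, relaxed molecules of the two sides at ωB97X-D/6-311+G(d,p)//B3LYP-D3(BJ)/def2-SVP in the gas phase that comes to 3.2 kcal/mol.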